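`C[B:1](C)[CH2:3]/[CH:4]=[CH:9]/Cc1ccccc1`

A: Start with the reactant. Boron B1 carries two methyl groups and sits on the methylene carbon C3. C3 is joined to C4, C4 is double-bonded to C9, and C9 carries a benzyl group.

B: And the other side? Write the step out for me.

A: Here it is, with the reacting atoms labelled: `C[B:1](C)[CH2:3]/[CH:4]=[CH:9]/Cc1ccccc1>>C[B:1](C)[C@H:9](Cc1ccccc1)[CH:4]=[CH2:3]`

B: I read B1 on C9 on the right, next to the benzyl group, and C3 as a bare methylene end. Which bonds change?

A: B1-C9 forms and B1-C3 breaks. C3-C4 rises to a double bond, and C4-C9 drops to a single bond. Both methyl groups stay on boron, the benzyl group stays on C9, and its six-membered ring is untouched.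

A: As drawn, from left to right, this step is a 1,3-borotropic shift of an allylboron compound.

B: Where do the structures of the path come from?

A: The saddle point and the minima on both sides were optimised at B3LYP-D3(BJ)/def2-SVP in the gas phase. Every other level is a single point on those geometries.

B: Then two things are open. How high is the barrier at each level, and how large is the shift from the geometry's own level to each of the others? Begin with that own level.

A: The level is B3LYP-D3(BJ)/def2-SVP in the gas phase and the energies are given in electronic energy, unless something else is named; a barrier is counted from the reactant at its lowest located minimum. For this boron migration the calculation arrives at a barrier of 15.7 kcal/mol in electronic energy above the reactant at its lowest located minimum at B3LYP-D3(BJ)/def2-SVP in the gas phase.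

B: Keep this basis set and take the level without the dispersion term. What comes out for the barrier?

A: Here the step has a barrier of 17.0 kcal/mol in electronic energy above the reactant at its lowest located minimum at B3LYP/def2-SVP//B3LYP-D3(BJ)/def2-SVP in the gas phase.

B: Now restore that term and change the basis set. What then?

A: This single point brings a barrier of 15.6 kcal/mol in electronic energy above the reactant at its lowest located minimum at B3LYP-D3(BJ)/6-31G(d)//B3LYP-D3(BJ)/def2-SVP in the gas phase.

B: And with another functional and another basis set at once?

A: That combination returns a barrier of 11.4 kcal/mol in electronic energy above the reactant at its lowest located minimum at PBE0-D3(BJ)/def2-TZVP//B3LYP-D3(BJ)/def2-SVP in the gas phase.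

B: Now the reaction energies, in the same sequence of levels. What separates the two sides?

A: The step carries a 2.1 kcal/mol reaction energy in electronic energy between the separate, relaxed molecules of the two sides at B3LYP-D3(BJ)/def2-SVP in the gas phase. Next comes a 5.0 kcal/mol reaction energy in electronic energy between the separate, relaxed molecules of the two sides at B3LYP/def2-SVP//B3LYP-D3(BJ)/def2-SVP in the gas phase. Then there is a 1.8 kcal/mol reaction energy in electronic energy between the separate, relaxed molecules of the two sides at B3LYP-D3(BJ)/6-31G(d)//B3LYP-D3(BJ)/def2-SVP in the gas phase. The series closes with a 2.5 kcal/mol reaction energy in electronic energy between the separate, relaxed molecules of the two sides at PBE0-D3(BJ)/def2-TZVP//B3LYP-D3(BJ)/def2-SVP in the gas phase.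

B: Back to the barrier, then, and to the shifts. What does the level without the dispersion term do?

A: Set against B3LYP-D3(BJ)/def2-SVP, B3LYP/def2-SVP//B3LYP-D3(BJ)/def2-SVP raises the barrier, counted from the reactant at its lowest located minimum, by 1.4 kcal/mol, both in electronic energy in the gas phase.

B: And the change of basis set?

A: Set against B3LYP-D3(BJ)/def2-SVP, B3LYP-D3(BJ)/6-31G(d)//B3LYP-D3(BJ)/def2-SVP moves the barrier, counted from the reactant at its lowest located minimum, by 0.0 kcal/mol, which counts as about the same, both in electronic energy in the gas phase.

B: And the remaining level, with its other functional and basis set?

A: Set against B3LYP-D3(BJ)/def2-SVP, PBE0-D3(BJ)/def2-TZVP//B3LYP-D3(BJ)/def2-SVP lowers the barrier, counted from the reactant at its lowest located minimum, by 4.2 kcal/mol, both in electronic energy in the gas phase.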